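`Clc1ccc([N:5]=[N+:7]=[N-:1])cc1.c1cc([C:4]#[CH:3])co1`

We have two new bonds to make on the board, N5-C3 and N1-C4, in this reaction: `Clc1ccc([N:5]=[N+:7]=[N-:1])cc1.c1cc([C:4]#[CH:3])co1>>Clc1ccc(-[n:5]2[n:7][n:1][c:4](-c3ccoc3)[cH:3]2)cc1`. N1, the terminal nitrogen of the azide, goes to C4, the alkyne carbon that carries the furan ring. N5, the nitrogen that carries the chlorophenyl ring, goes to C3, the alkyne carbon that carries hydrogen. N5-N7, N7-N1 and C3-C4 stay in place and become bonds of the new ring of five atoms. As drawn, from left to right, this step is a 1,3-dipolar cycloaddition of an azide to an alkyne.

So let us ask our questions. How high is the saddle point between these two ends? From which point on the path do we count that height? Does the answer move when we change the method on the same structures, and what happens when we surround the molecules with a continuum?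

We need a convention for the energies. Unless something else is named, barriers are counted from the separated molecules and given in electronic energy, in the gas phase, at ωB97M-V/def2-TZVP//B3LYP-D3(BJ)/def2-SVP. For our saddle point the calculation gives a barrier of 19.9 kcal/mol in electronic energy above the separated molecules at ωB97M-V/def2-TZVP//B3LYP-D3(BJ)/def2-SVP in the gas phase.

Now let us look at the zero. The path has a minimum at its reactant end, the complex of the two partners. Seen from that minimum, the same saddle point carries a barrier of 25.8 kcal/mol in electronic energy above the complex of the two partners at ωB97M-V/def2-TZVP//B3LYP-D3(BJ)/def2-SVP in the gas phase. How do the two zeros compare on the method that made the geometries? Counted from the complex of the two partners the barrier in electronic energy at B3LYP-D3(BJ)/def2-SVP in the gas phase is 7.6 kcal/mol higher than counted from the separated molecules. The depth of the complex is no sharp number here: in a double-zeta basis close partners borrow each other's basis functions, and that lowers both the complex and the transition state by a few kcal/mol against the separated molecules.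

Next we hold the structures still and change only the method. The barrier in electronic energy above the separated molecules in the gas phase, always with the saddle point and the minima on both sides as optimised at B3LYP-D3(BJ)/def2-SVP, comes to 14.1 kcal/mol at B3LYP-D3(BJ)/def2-SVP, 17.5 kcal/mol at B3LYP-D3(BJ)/def2-TZVP, 18.1 kcal/mol at M06-2X/6-31G(d), 18.5 kcal/mol at ωB97X-D/def2-SVP and 19.9 kcal/mol at ωB97M-V/def2-TZVP. We can take the comparisons one at a time. With the larger basis on the same functional, going from B3LYP-D3(BJ)/def2-SVP to B3LYP-D3(BJ)/def2-TZVP//B3LYP-D3(BJ)/def2-SVP, in electronic energy in the gas phase, raises the barrier, counted from the separated molecules, by 3.4 kcal/mol. Our second comparison is this one: going from B3LYP-D3(BJ)/def2-SVP to M06-2X/6-31G(d)//B3LYP-D3(BJ)/def2-SVP, in electronic energy in the gas phase, raises the barrier, counted from the separated molecules, by 4.0 kcal/mol. The third stays in a double-zeta basis: going from B3LYP-D3(BJ)/def2-SVP to ωB97X-D/def2-SVP//B3LYP-D3(BJ)/def2-SVP, in electronic energy in the gas phase, raises the barrier, counted from the separated molecules, by 4.4 kcal/mol.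

Now we turn to the surroundings, with two continuum models for each of two solvents. The barrier, counted from the separated molecules, rises by 1.1 kcal/mol on the way from the gas phase into a conductor-like polarizable continuum model of toluene, at B3LYP-D3(BJ)/def2-SVP, in electronic energy. With the other model of that solvent, the barrier, counted from the separated molecules, moves by 0.2 kcal/mol on the way from the gas phase into the SMD (solvation model based on density) continuum model of toluene, at B3LYP-D3(BJ)/def2-SVP, in electronic energy: the two values count as about the same. In the second solvent, the barrier, counted from the separated molecules, rises by 1.9 kcal/mol on the way from the gas phase into a conductor-like polarizable continuum model of acetonitrile, at B3LYP-D3(BJ)/def2-SVP, in electronic energy. With its other model, the barrier, counted from the separated molecules, moves by 0.6 kcal/mol on the way from the gas phase into the SMD (solvation model based on density) continuum model of acetonitrile, at B3LYP-D3(BJ)/def2-SVP, in electronic energy: the two values count as about the same.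

Where does the step lead? The calculation finds a -63.6 kcal/mol reaction energy in electronic energy between the minima at the two ends of the path at B3LYP-D3(BJ)/def2-SVP in the gas phase. The step has a -65.9 kcal/mol reaction energy in electronic energy between the minima at the two ends of the path at ωB97M-V/def2-TZVP//B3LYP-D3(BJ)/def2-SVP in the gas phase.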